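`[cH:9]1[cH:1][n:11][n:10][cH:8][n:2]1.CS(=O)(=O)/[CH:5]=[CH:4]/C`

The methylsulfonyl group sits on C5 and a methyl group sits on C4, the two carbons of the alkene. In the ring, C8 stands between the nitrogens N10 and N2, while C1 stands between N11 and C9. The reaction as drawn is `[cH:9]1[cH:1][n:11][n:10][cH:8][n:2]1.CS(=O)(=O)/[CH:5]=[CH:4]/C>>CS(=O)(=O)[C@H:5]1[C@@H:1]2[CH:9]=[N:2][C@@H:8]([N:10]=[N:11]2)[C@@H:4]1C`. As drawn, from left to right, this step is a Diels-Alder reaction of an azine with an alkene or allene. Two bonds form, C1-C5 and C8-C4. In the drawn product, N11-N10 rises to a double bond, and so does C9-N2, while C4-C5 drops to a single bond.

The forecaster reasoned that both new bonds would form in a single event through one transition state. The forecaster judged the two partners badly matched, since it expected both the ring and the alkene to be short of electrons. That mismatch should make the climb a hard one, harder than for matched partners. The forecaster reasoned that neither partner could donate strongly enough to give an early saddle point. It thought a late one had no cause either, and it concluded that the transition state would lie midway between reactants and product.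

The forecaster reasoned that C8 would be the most electrophilic ring carbon because of its two nitrogen neighbours, which is probably mistaken, since nucleophiles usually attack this ring at C9. The forecaster mistakenly expected C4 to be the nucleophilic end of the alkene, with the sulfonyl group pulling density from C5, though that group in fact makes C4 the electrophilic end. It concluded that C8-C4 would run ahead of C1-C5.

Now to the path itself. For everything that comes next, unless the sentence names something else, read every energy as electronic energy at B3LYP-D3(BJ)/def2-SVP in the gas phase and every barrier as measured from the complex of the two partners. Throughout, the charges are IAO charges and the bond orders are of Wiberg's kind, in the IAO basis.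

Take C1-C5 and C8-C4 on the climb: the point at 4% of the stretch of the path in which the bonds change has an electronic energy at B3LYP-D3(BJ)/def2-SVP in the gas phase of 13.0 kcal/mol above the complex of the two partners, with 2.62 Å for C1-C5 (bond order 0.06), 2.66 Å for C8-C4 (0.05). Look again at C1-C5 and C8-C4: the point at 49% of that stretch has an energy of 24.7 kcal/mol, with 2.17 Å for C1-C5 (bond order 0.35), 2.22 Å for C8-C4 (0.31). The point at 49% of that stretch is not the path's end: its energy stands 34.1 kcal/mol above the minimum at the product end of the path. Next comes a reaction energy of -9.4 kcal/mol between the minima at the two ends of the path, in electronic energy at B3LYP-D3(BJ)/def2-SVP in the gas phase.

Where does the transition state lie? The transition state lies at 53% of the stretch of the path in which the bonds change. How high is the climb to it? The calculation gives a barrier of 27.7 kcal/mol above the complex of the two partners, in electronic energy at ωB97M-V/def2-TZVP//B3LYP-D3(BJ)/def2-SVP in the gas phase. The path's own energies give a barrier of 24.8 kcal/mol above the complex of the two partners, in electronic energy at B3LYP-D3(BJ)/def2-SVP in the gas phase. The blind forecast of 29.0 kcal/mol for the barrier in electronic energy above the complex of the two partners at B3LYP-D3(BJ)/def2-SVP in the gas phase was 4.2 kcal/mol too high. On the position of the saddle point, the blind forecast that the transition state would be central holds: at the transition state the two forming bonds stand, on average, at 41% of their change in bond order; under 40% counts as early and over 60% as late, so it is central; the per cent of the stretch measures something else, the place on the way.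

Do C1-C5 and C8-C4 change together or one after the other? At the transition state, C1-C5 and C8-C4 are about equally far along. C1-C5 has made half of its change by 58% of the stretch of the path in which the bonds change, and C8-C4 has made half of its change by 61% of that stretch. For the sequence itself, the blind forecast that C8-C4 would change before C1-C5 along the path stays open: the calculation does not settle it. As for the shape of the whole path, the forecast that the path would run in one stage holds: the path runs in one stage.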